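Which proton lets go sooner here, the one on the nitrogen or the one on the relay molecule's oxygen? I start from the drawing: `C=C/C(C)=[C:9](\[NH+:1]1CCC1)[O-:2].[OH2:6]>>C=C/C(C)=[C:9](\[N:1]1CCC1)[OH:2].[OH2:6]`. The step drawn here, read from left to right, is a proton transfer step of an addition of a nitrogen nucleophile to a heterocumulene (the proton moves in the zwitterion over one relay molecule). Partner A is `C=C/C(C)=[C:9](/[O-:2])[NH+:1]1CCC1`, which bears N1, O2, H1 and C9, and partner B is `[OH2:6]`, which bears H6 and O6.

I read partner A now. N1 carries H1 and a formal positive charge. O2 sits on C9 and carries a formal negative charge. C9 also bears N1, and it is double-bonded to a carbon that holds a methyl group and a vinyl group. The ring on the nitrogen holds four atoms, three of them carbons. Partner B has one oxygen, O6, and H6 is one of its two hydrogens.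

Now the bookkeeping. H1-N1 breaks and H1-O6 forms. O6-H6 breaks and O2-H6 forms. That makes two bonds forming and two breaking, and O6 ends up holding the former H1 in place of H6. How far has each bond come at the saddle point? Does one event carry all four?

I go to the geometry. The saddle point shows lengths of 1.41 Å for H1-O6 and 1.09 Å for O2-H6 and 1.14 Å for H1-N1 and 1.37 Å for O6-H6 at the transition state. I check the structure, and it has a single imaginary frequency of 454i cm-1. Charges are IAO charges and bond orders are Wiberg bond orders in the IAO basis, at B3LYP-D3(BJ)/ma-def2-SVP (with p functions on hydrogen). I take the two breaking bonds next. O6-H6 has made 65% of its change in bond order at the transition state, and H1-N1 has made 31% of its change in bond order. Along the path O6-H6 changes before H1-N1. Now the two forming bonds. O2-H6 has made 68% of its change in bond order at the transition state, and H1-O6 has made 32% of its change in bond order.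

Where does this point lie between the two ends? The four forming and breaking bonds have made 49% of their change in bond order on average, and this is a central transition state. Is there a stop on the way? The path has a single stage.

Which partner sends charge to the other? Partner A has given up 0.19 e of charge at the transition state, and partner B has taken up 0.19 e of charge at the transition state. On the relay oxygen I set O6 with a charge of -0.76 e at the reactant end of the path beside O6 with a charge of -0.86 e at the transition state.

Now I turn to energies. The level is ωB97M-V/def2-TZVP//B3LYP-D3(BJ)/ma-def2-SVP (with p functions on hydrogen) in a conductor-like polarizable continuum model of water, the energies are given in electronic energy and a barrier is counted from the separated molecules, unless something else is named; the geometries were optimised in that medium too. What does it cost to bend each partner into shape? In the calculation, the electronic distortion energy of partner A at B3LYP-D3(BJ)/ma-def2-SVP (with p functions on hydrogen) in a conductor-like polarizable continuum model of water, 13.2 kcal/mol, is smaller than that of partner B, 44.9 kcal/mol. Against that stands an electronic interaction energy of -53.5 kcal/mol between the two distorted partners at the transition state at B3LYP-D3(BJ)/ma-def2-SVP (with p functions on hydrogen) in a conductor-like polarizable continuum model of water.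

How high is the climb? The calculation gives a barrier that comes to 6.6 kcal/mol above the separated molecules, in electronic energy at ωB97M-V/def2-TZVP//B3LYP-D3(BJ)/ma-def2-SVP (with p functions on hydrogen) in a conductor-like polarizable continuum model of water. Where does the step end? It closes with a reaction energy of -2.8 kcal/mol between the separate, relaxed molecules of the two sides, in electronic energy at ωB97M-V/def2-TZVP//B3LYP-D3(BJ)/ma-def2-SVP (with p functions on hydrogen) in a conductor-like polarizable continuum model of water.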